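I start with the drawing. The step is `c1ccc([C:9]#[N+:8][S-:4])cc1.COC(=O)C[C:3]#[CH:2]>>COC(=O)C[c:3]1[c:9](-c2ccccc2)[n:8][s:4][cH:2]1`. On the left I take the nitrile sulfide, `[S-:4][N+:8]#[C:9]c1ccccc1`. C9 carries the phenyl ring. C9 is joined to N8 by a triple bond. N8 bears the positive charge. S4 hangs on N8 and bears the negative charge. So the reacting ends of this partner are C9 and S4, with N8 between them. Now the alkyne, `[CH:2]#[C:3]CC(=O)OC`. It is a terminal alkyne. C2 is the end carbon and carries the one alkyne hydrogen. C3 is the inner carbon and carries a methylene group, and that methylene group leads on to the methyl ester. The ester carbon stands two bonds away from C3. So C3 has a substituent and C2 has only hydrogen.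

The drawn product, `COC(=O)C[c:3]1[cH:2][s:4][n:8][c:9]1-c1ccccc1`, settles the pairing for me. The phenyl-bearing C9 is bonded to C3, the carbon with the ester side chain, and S4 is bonded to C2. Each end of the nitrile sulfide takes one alkyne carbon. Two bonds form: C9-C3 and S4-C2. C9-N8 and C3-C2 are drawn as triple bonds on the left and as ring bonds on the right. The new ring in the product has five members, with sulfur and nitrogen side by side.

The step drawn here, read from left to right, is a 1,3-dipolar cycloaddition of a nitrile sulfide to an alkyne.

I want three things from the path: where the transition state lies, how high it stands, and where C9-C3 and S4-C2 stand there. For the numbers, unless the sentence names something else, read every energy as electronic energy at B3LYP-D3(BJ)/def2-SVP in the gas phase and every barrier as measured from the complex of the two partners. By bond order is meant the Wiberg bond order in the IAO basis, by charge the IAO charge. The path has a single stage.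

Where on the stretch does the transition state lie? 24% of the stretch of the path in which the bonds change lies before the transition state. I look at C9-C3 and S4-C2 at that spot. At 24% of the stretch of the path in which the bonds change, the electronic energy at B3LYP-D3(BJ)/def2-SVP in the gas phase is 16.6 kcal/mol above the complex of the two partners, with C9-C3 at 2.34 Å (bond order 0.23), S4-C2 at 2.65 Å (0.26).

How high is the barrier? The calculation finds a 16.6 kcal/mol barrier at B3LYP-D3(BJ)/def2-SVP in the gas phase, in electronic energy, above the complex of the two partners. Beside it stands an 18.8 kcal/mol barrier at ωB97M-V/def2-TZVP//B3LYP-D3(BJ)/def2-SVP in the gas phase, in electronic energy, above the complex of the two partners.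

Is the transition state early or late? Early or late is judged here by the bond orders: on average the two forming bonds have come 20% of their way at the transition state (early under 40%, late over 60%), which makes it early; the place on the way, in per cent of the stretch, is a second measure.

Then I check C9-C3 and S4-C2 once more, on the other side of the transition state. At 74% of the stretch of the path in which the bonds change, the electronic energy at B3LYP-D3(BJ)/def2-SVP in the gas phase is 31.5 kcal/mol below the complex of the two partners, with C9-C3 at 1.60 Å (bond order 1.01), S4-C2 at 2.19 Å (0.92).

The path goes on beyond the point at 74% of that stretch: the energy there is still 38.6 kcal/mol above the minimum at the product end of the path. The step as a whole carries a -70.1 kcal/mol reaction energy at B3LYP-D3(BJ)/def2-SVP in the gas phase, in electronic energy, between the minima at the two ends of the path. On the same geometries the more reliable ωB97M-V/def2-TZVP gives this step a reaction energy of -78.7 kcal/mol.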